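Student: Here is the reaction, `CC(C)(C)C[C:3]#[CH:1].C[S:8][OH:4]>>CC(C)(C)C[C:3](=[CH2:1])[S@:8](C)=[O:4]`. Which bonds have to be made and which broken?

Tutor: Two bonds form, C1-H4 and C3-S8, and one breaks, O4-H4. As drawn, from left to right, this step is a syn addition of a sulfenic acid to an alkyne over five centres, giving the vinyl sulfoxide. The alkyne is a terminal one. C1 is its end carbon and carries one hydrogen; C3 is its inner carbon and carries a methylene group, whose other neighbour is a carbon with three methyl groups. In the sulfenic acid, S8 bears a methyl group and O4, and O4 bears H4. In the product, C1 is a terminal methylene carbon with two hydrogens, one of them the former H4. C3 has no hydrogen, and its neighbours are C1, the methylene carbon and S8. C1-C3, drawn triple in the alkyne, is drawn double in the product. The sulfur-oxygen link, drawn single in the acid, is drawn double in the sulfoxide, where O4 carries no hydrogen. S8 has become a stereocentre, drawn with one definite configuration.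

The barriers told here are electronic energies, all at B3LYP-D3(BJ)/def2-SVP; the zero of every barrier is the separated molecules; a solvent model enters by single points alone, on the geometries optimised in the gas phase. This step's barrier stands at 7.7 kcal/mol in the gas phase and at 10.2 kcal/mol in a conductor-like polarizable continuum model of acetonitrile; that makes a shift of +2.5 kcal/mol. Looking at all 338 counted steps of this class, the shift of the barrier has +3.0 kcal/mol as its median and +2.3 kcal/mol to +3.7 kcal/mol as the span of eight in ten; this step is one of the counted; it lies within that span. As for a further step of this class, the barrier in the conductor-like model of acetonitrile is estimated as the one in the gas phase plus 3.0 kcal/mol, in most cases within 0.7 kcal/mol, the farthest that the span runs from its median; the margin is as wide as the shift scatters in the class and says nothing of a model's accuracy. Worked through for this step, 7.7 kcal/mol plus 3.0 kcal/mol equals 10.7 kcal/mol; computed in the conductor-like model of acetonitrile, the barrier is 10.2 kcal/mol; the gap, 0.5 kcal/mol, lies inside the margin; the barrier in the gas phase, left as it is, lies 2.5 kcal/mol from the value computed in the conductor-like model of acetonitrile.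

How often such an estimate holds was counted on some computed cases of the class; for further cases it may hold less often.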